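Let us start with what the forecaster could see, and what not. It had the two drawn molecules, the list of bonds that change, the level and the medium; it had no number from the calculation. On the board, partner A is `[CH2:8]=[CH:1]/[CH:7]=[CH:9]/C1CC1`, which bears C1, C7, C8 and C9, and partner B is `[CH2:2]=[CH:6]C=O`, which bears C2 and C6. The whole step reads `C1CC1/[CH:9]=[CH:7]/[CH:1]=[CH2:8].O=C[CH:6]=[CH2:2]>>O=C[C@H:6]1[CH2:8][CH:1]=[CH:7][C@@H:9](C2CC2)[CH2:2]1`. C8 is the open methylene end of partner A, and C9 is the end that carries the cyclopropyl ring. In partner B, C6 carries the aldehyde group and C2 is the methylene end. C8-C6 forms and C9-C2 forms, so a cyclohexene ring closes. The arrangement at the transition state is endo, with the aldehyde carbonyl group s-cis to the reacting double bond beside it, and the reacting atoms form a ring of six atoms.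

Now the reasoning from the structures alone. The forecaster reasoned that the diene would act as the donor and the enal as the acceptor. The forecaster judged that C8 should be the nucleophilic end of the diene and C2 the electrophilic end of the enal, and that this path does not join those two. It therefore expected a barrier somewhat above that of a plain diene with the same enal. For the lengths, the forecaster argued that the bond to C2 should be the shorter of the two. It also thought that the cyclopropyl group at C9 would reduce the difference between them. The forecaster pictured the diene as only partly changed toward the product ring, and it guessed a central transition state.

We turn to the optimised saddle point, and we take the two new bonds one by one. For the bond at the open end of partner A, the geometry has C8-C6 at 2.41 Å at the transition state. The forecast of 2.35 Å for C8-C6 is 0.06 Å shorter than the calculated value and counts as a hit. At the cyclopropyl end we find C9-C2 at 2.10 Å. On this second distance, the forecast of 2.20 Å for C9-C2 is 0.10 Å longer than the calculated value and counts as a hit. Both finish alike, with C8-C6 at 1.55 Å at the product end of the path and C9-C2 at 1.55 Å.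

Next we ask how high the saddle point lies. A word on conventions: energies are given in electronic energy at ωB97M-V/def2-TZVP//B3LYP-D3(BJ)/def2-SVP in the gas phase, unless something else is named, and a barrier is counted from the separated molecules. We can split the climb at the level of the geometry, where the 20.2 kcal/mol of electronic energy to distort partner A, the 10.3 kcal/mol of electronic energy to distort partner B and the electronic interaction energy of -19.7 kcal/mol between them add up to the barrier of 10.8 kcal/mol in electronic energy above the separated molecules at B3LYP-D3(BJ)/def2-SVP in the gas phase. With the larger basis the calculation gives a barrier in electronic energy above the separated molecules at ωB97M-V/def2-TZVP//B3LYP-D3(BJ)/def2-SVP in the gas phase that comes to 17.1 kcal/mol. Here the blind forecast of 18.0 kcal/mol for the barrier in electronic energy above the separated molecules at ωB97M-V/def2-TZVP//B3LYP-D3(BJ)/def2-SVP in the gas phase lies 0.9 kcal/mol over the calculated value and counts as a hit.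

What remains is where along the change the saddle point stands. For that we need bond orders, and the charges are IAO charges and the bond orders are of Wiberg's kind, in the IAO basis, at B3LYP-D3(BJ)/def2-SVP. In these terms C8-C6 has made 27% of its change in bond order at the transition state, while C9-C2 has made 44% of its change in bond order. We also note that on average the two forming bonds stand at 35% of their change in bond order. As to the position, the blind forecast that the transition state would be central does not hold: the transition state is early.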